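`[O-:9][N:8]1[N+:4](=[CH2:2])[CH2:7][CH2:1]1`

At the saddle point the reacting atoms N4, C7, C1 and N8 form a ring of four atoms, and every bond that is cut lies in it. The reactant `[O-:9][N:8]1[N+:4](=[CH2:2])[CH2:7][CH2:1]1` is itself a four-membered heterocycle as drawn: the two nitrogen atoms are neighbours, each carries one of the two ring methylene groups, and the two methylene carbons are joined to each other. N4 bears the positive formal charge and an exocyclic methylene group, C2; N8 bears the negatively charged oxygen O9. The products are `[O:9]=[N:8][N:4]=[CH2:2]` and `[CH2:1]=[CH2:7]`, so the heterocycle is split into two fragments. N4-C7 breaks and N8-C1 breaks, while the bond between the two nitrogen atoms stays. C7-C1 rises to a double bond and the two methylene groups leave as ethene. N8-O9 rises to a double bond, and both formal charges vanish in the remaining chain.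

A barrier for this cleavage is always a barrier at some level. The saddle point and the minima on both sides of it were optimised at B3LYP-D3(BJ)/def2-SVP, and each further level is a single point on those structures. How high is the barrier, and how does the number differ when the energy is evaluated at another level? For all energies that follow, the level is B3LYP-D3(BJ)/def2-SVP in the gas phase and the energies are given in electronic energy, unless something else is named; a barrier is counted from the minimum at the reactant end of the path.

The shifts come before the barriers themselves. For the version of the geometry's own level that lacks the correction term, set against B3LYP-D3(BJ)/def2-SVP, B3LYP/def2-SVP//B3LYP-D3(BJ)/def2-SVP moves the barrier, counted from the minimum at the reactant end of the path, by 0.3 kcal/mol, which counts as about the same, both in electronic energy in the gas phase. For the third level, set against B3LYP-D3(BJ)/def2-SVP, ωB97M-V/def2-TZVP//B3LYP-D3(BJ)/def2-SVP raises the barrier, counted from the minimum at the reactant end of the path, by 1.8 kcal/mol, both in electronic energy in the gas phase.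

Now the barriers, taken in the same order of levels. For the cleavage of the two ring bonds the calculation finds a barrier of 22.4 kcal/mol in electronic energy above the minimum at the reactant end of the path at B3LYP-D3(BJ)/def2-SVP in the gas phase. The second level yields a barrier of 22.7 kcal/mol in electronic energy above the minimum at the reactant end of the path at B3LYP/def2-SVP//B3LYP-D3(BJ)/def2-SVP in the gas phase. The single point at the third level comes out as a barrier of 24.2 kcal/mol in electronic energy above the minimum at the reactant end of the path at ωB97M-V/def2-TZVP//B3LYP-D3(BJ)/def2-SVP in the gas phase.

What remains is the energy balance between the ends of the path, again level by level. The optimisation's own level has a reaction energy of -6.3 kcal/mol in electronic energy between the minima at the two ends of the path at B3LYP-D3(BJ)/def2-SVP in the gas phase. Next stands a reaction energy of -7.3 kcal/mol in electronic energy between the minima at the two ends of the path at B3LYP/def2-SVP//B3LYP-D3(BJ)/def2-SVP in the gas phase. The series closes with a reaction energy of -13.5 kcal/mol in electronic energy between the minima at the two ends of the path at ωB97M-V/def2-TZVP//B3LYP-D3(BJ)/def2-SVP in the gas phase.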